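The problem concerns the rearrangement `[H]/N=[CH:1]\[CH:5](C)[CH:2]=[C:6]=O>>[H]/N=[CH:1]\[C:6](=O)/[CH:2]=[CH:5]/C`, in which one molecule gives one molecule. How high is the barrier of this step, and where between reactant and product does its transition state stand? The convention of the answer is this: barriers are counted from the reactant as the data set optimised it on its own; unless something else is named they are given in electronic energy, in the gas phase, at B3LYP-D3/TZVP. The saddle point and the energies, at B3LYP-D3/TZVP, come from the RGD1 data set, which assigned the saddle point to this reaction with a trained classifier and reports no path followed from it at a DFT level; ours, on the data set's geometries, are the bond orders and charges, at B3LYP-D3(BJ)/def2-SVP. The data set lists this step in the opposite direction: the side told here as the reactant is the one that it lists as the product, and the barrier told here is counted from the data set's own energies of the saddle point and of that side.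

The solution begins with the drawn structures. In the reactant `[H]/N=[CH:1]\[CH:5](C)[CH:2]=[C:6]=O` the carbon C5 bears a methyl group, a hydrogen, the imine carbon C1 and the carbon C2. C2 is doubly bonded to C6, and C6 is doubly bonded to oxygen, so the two double bonds share one carbon. In the product `[H]/N=[CH:1]\[C:6](=O)/[CH:2]=[CH:5]/C` the imine carbon C1 is bonded to C6, which is now the carbon of a ketone. C2 sits between that ketone carbon and C5, and C5 keeps its methyl group.

Setting the two pictures side by side gives the list of changes. C1-C5 breaks. C6-C1 forms. C6-C2 drops to a single bond, and C2-C5 rises to a double bond. The imine group as a whole is thus moved from one terminus of the three-carbon unit made of C5, C2 and C6 to the other. The reacting atoms C1, C5, C2 and C6 form a ring of four atoms at the saddle point, with C1 bonded in part to both termini.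

The first question is the geometry of that ring. The forecaster reasoned that C1 should bridge the two termini fairly evenly. It expected the forming bond to be the longer of the two, since the carbon that receives C1 would still be partly cumulated. It also thought that bond breaking should run ahead of bond making in a step that it expected to give a very stable product. The calculation gives 1.97 Å for C1-C5 and 1.86 Å for C6-C1 at the transition state. The guess that the forming bond would be the longer of the two did not hold. On the breaking bond: the forecast of 2.05 Å for C1-C5 is 0.08 Å longer than the calculated value and counts as a hit. On the forming bond: the forecast of 2.15 Å for C6-C1 is 0.29 Å longer than the calculated value.

The second question is how far the bonds have changed at the saddle point. For what follows, by bond order is meant the Wiberg bond order in the IAO basis, by charge the IAO charge, at B3LYP-D3(BJ)/def2-SVP on the data set's geometries. The calculation gives a bond order of 0.48 for C1-C5 at the transition state and a bond order of 0.51 for C6-C1. Within the three-carbon unit it gives a bond order of 1.42 for C6-C2 and a bond order of 1.26 for C2-C5. Expressed as shares of the whole change, C1-C5 stands at 51% of its change in bond order, and C6-C1 stands at 53% of its change in bond order. On the average of the two: the two forming and breaking bonds have made 52% of their change in bond order on average. On the position of the saddle point between the two sides: the transition state is central.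

The third question is the height of the barrier. The forecaster expected a migration of a carbon group over a four-centre array to demand considerable distortion. It reasoned that the imine on the migrating carbon could spread partial charge at the bridging position, which should ease the cost somewhat. It also expected help from the loss of the cumulated double bonds in favour of a conjugated ketone. For the bridging atoms the calculation gives a charge of -0.05 e on C1 at the transition state, a charge of 0.34 e on C6 and a charge of -0.01 e on C5. For the climb itself the calculation gives a 68.6 kcal/mol barrier in electronic energy at B3LYP-D3/TZVP in the gas phase (above the reactant as the data set optimised it on its own). On the barrier: the blind forecast of 32.0 kcal/mol for the barrier in electronic energy at B3LYP-D3/TZVP in the gas phase (above the reactant as the data set optimised it on its own) lies 36.6 kcal/mol under the calculated value.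

The last question is the balance between the two sides. The calculation gives a reaction energy in electronic energy at B3LYP-D3/TZVP in the gas phase (between the molecules of the two sides, each as the data set optimised it on its own) that comes to -6.1 kcal/mol. For the way back it gives a reverse barrier in electronic energy at B3LYP-D3/TZVP in the gas phase (above the product as the data set optimised it on its own) that comes to 74.7 kcal/mol.

In short: a barrier of 68.6 kcal/mol in electronic energy at B3LYP-D3/TZVP in the gas phase (above the reactant as the data set optimised it on its own); a central transition state.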